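Which bonds form or break in each of the two reactions? The first reaction is `N/[N:4]=[C:10](N)\[CH:7]=[CH:1]\N>>N[N:4]1[C:10](N)=[CH:7][C@H:1]1N`. In it C1-N4 forms, and this is the one bond made; every bond of the reactant is still there in the product, some with a changed order. The reactant `N/[N:4]=[C:10](N)\[CH:7]=[CH:1]\N` is an open chain. C1 bears an amino group and one hydrogen and is doubly bonded to C7, which bears one hydrogen. C7 is singly bonded to C10. C10 bears an amino group of its own and is doubly bonded to N4, and N4 in turn bears an amino group. C1 and N4 are the two ends of this run of four atoms. The new bond C1-N4 closes a four-membered ring. Within that ring C7-C1 drops to a single bond, C10-C7 rises to a double bond and C10-N4 drops to a single bond. The product `N[N:4]1[C:10](N)=[CH:7][C@H:1]1N` keeps all three amino groups on the atoms that held them. C1 now has four different neighbours, namely N4, C7, its amino group and its hydrogen, and it is drawn as a stereocentre.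

The second reaction is `O=[C:2]1[N:5](O)[CH2:6][CH2:11]1>>[CH2:11]=[CH2:6].O=[C:2]=[N:5]O`. In it C11-C2 breaks and C6-N5 breaks. These are the two bonds cleaved; none is made between atoms that were apart. The reactant `O=[C:2]1[N:5](O)[CH2:6][CH2:11]1` is a four-membered ring of C2, N5, C6 and C11. C2 is a carbonyl carbon, N5 bears a hydroxyl group, and C6 and C11 are methylene groups. The two cleaved bonds share no atom, and the ring divides into two pairs of atoms. C6-C11 rises to a double bond, which gives ethene, `[CH2:11]=[CH2:6]`. N5-C2 rises to a double bond, which gives `O=[C:2]=[N:5]O`, where C2 holds two double bonds, one to its oxygen and one to N5, and N5 keeps its hydroxyl group.

Read side by side, both reactions turn on a four-membered ring of three carbon atoms and one nitrogen atom: the first reaction makes such a ring from a chain, the second reaction takes one apart. In each the reacting atoms form a ring of four atoms at the transition state. In each, four bonds change, and a carbon-nitrogen bond is among those made or cleaved. The substituents differ: three amino groups and no oxygen in the first reaction, a carbonyl oxygen and a hydroxyl group in the second. The ring nitrogen bears a heteroatom in both, nitrogen in the first reaction and oxygen in the second. The first reaction ends with one double bond where it began with two; the second reaction begins with one double bond and ends with three. On the count of molecules and the part of hydrogen, the second reaction turns one molecule into two, the first reaction one into one; in neither is a hydrogen among the atoms whose bonds form or break.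

What does the barrier of each look like when it is carried from electronic energy to free energy? All barriers here stand at ωB97M-V/def2-TZVP on geometries from B3LYP-D3(BJ)/def2-SVP in the gas phase; each barrier is counted from the minimum at the reactant end of the path. Temperature 298.15 K; zero-point and thermal terms from the frequencies at B3LYP-D3(BJ)/def2-SVP. From electronic energy to free energy, the first reaction's barrier in kcal/mol reads 49.2, 47.5 (zero-point energy added), 47.2 (enthalpy), 47.9 (free energy, harmonic, 1 atm), 48.0 (free energy, low modes after Grimme, 1 M). The barrier of the second reaction, kind by kind, in kcal/mol: 49.7 (electronic energy), 47.1 (with zero-point energy), 47.3 (enthalpy), 46.9 (free energy, harmonic, 1 atm), 46.9 (free energy, low modes after Grimme, 1 M). For the step that adds zero-point energy, the calculation finds that zero-point energy shifts the second reaction's barrier by -2.6 kcal/mol and the first reaction's by -1.7 kcal/mol; 0.9 kcal/mol lies between the two steps, and the lower one is the second reaction's. Among the four steps of each series, the largest single step in size is the same in both reactions, zero-point energy: -1.7 kcal/mol in the first, -2.6 kcal/mol in the second. Next comes the step to free energy: going from enthalpy to free energy (harmonic, 1 atm) moves the first reaction's barrier by +0.7 kcal/mol and the second reaction's by -0.4 kcal/mol: the first reaction's step is the higher by 1.1 kcal/mol. The closing step changes the treatment of the low modes and the standard state. From 1 atm to 1 M neither free-energy barrier moves: in each reaction one species becomes one saddle point. At the end of the two series, the two barriers, within 1.0 kcal/mol of each other in electronic energy, lie 1.1 kcal/mol apart in free energy (low modes after Grimme, 1 M), the first reaction's the higher. How common is such a zero-point result among pairs like this one? As in 66 of 100 pairs of this kind, the reaction whose molecule ends as more has the lower zero-point step.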